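`Br[C:5]#[N+:9][O-:2].N#CC/[N:7]=[CH:1]/c1ccccc1>>N#CC[N:7]1[C:5](Br)=[N:9][O:2][C@H:1]1c1ccccc1`

`FC(F)(F)[C:5]#[N+:9][O-:2].N#CC/[N:7]=[CH:1]/c1ccccc1>>N#CC[N:7]1[C:5](C(F)(F)F)=[N:9][O:2][C@@H:1]1c1ccccc1`

As drawn, from left to right, either reaction is a 1,3-dipolar cycloaddition of a nitrile oxide to an imine.

The single change between the two structures is the group on C5: a bromine atom in the bromo member, a trifluoromethyl group in the trifluoromethyl member. Each nitrile oxide is a chain in which C5 is triple-bonded to N9 and N9 is single-bonded to O2, with a formal positive charge on N9 and a formal negative charge on O2. The imine is the same molecule in both members: N7 and C1 are joined by a double bond, N7 carries a cyanomethyl group, and C1 carries a phenyl ring and one hydrogen. Two bonds form in both reactions: C5-N7 joins the nitrile oxide carbon to the imine nitrogen, and O2-C1 joins the nitrile oxide oxygen to the imine carbon. C5-N9 drops to a double bond, and N7-C1 drops to a single bond. The varied group therefore stands directly on an atom that gains a bond. Each product is a neutral five-membered ring running through C5, N9, O2, C1 and N7, with two carbon atoms, two nitrogen atoms and one oxygen atom. In that ring, C5 keeps the bromine atom or the trifluoromethyl group, N7 keeps the cyanomethyl group, and C1 keeps the phenyl ring and its hydrogen as a new stereocentre.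

Gaps of 1.0 kcal/mol or less are left uncalled; the geometries come from the gas phase for both media; a barrier means, for both members, the height above the separated molecules; the kind of energy and the level stay the same throughout: electronic energy, at B3LYP-D3(BJ)/def2-SVP.

In the gas phase, the bromo member has a barrier of 5.3 kcal/mol and the trifluoromethyl member one of 4.3 kcal/mol: 1.0 kcal/mol apart, and so too close to call.

For the bromo member the barrier in a conductor-like polarizable continuum model of toluene is 5.7 kcal/mol, for the trifluoromethyl member it is 4.6 kcal/mol: the trifluoromethyl member has the lower one, by 1.1 kcal/mol.

Between the gas phase and the conductor-like model of toluene the two barriers move by +0.4 kcal/mol (the bromo member) and +0.3 kcal/mol (the trifluoromethyl member); the trifluoromethyl member's barrier less the bromo member's makes a gap of -1.0 kcal/mol before the change and of -1.1 kcal/mol after, a move of 0.1 kcal/mol.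

Across 69 counted pairs of 60 reactions in this class, a single barrier moves by a median of 1.3 kcal/mol, the gap of a pair by a median of 0.2 kcal/mol, signs left aside; eight of ten gaps keep within 0.9 kcal/mol; where the gap is called in the gas phase, in 58 pairs, the order holds in the conductor-like model of toluene in 54, turns in none and is too close to call in 4; this pair is one of those counted.

For a further pair of this class, the gap in the conductor-like model of toluene is estimated as the gap in the gas phase, plus or minus 0.9 kcal/mol in eight cases of ten; a single barrier is another matter: its median move, 1.3 kcal/mol, is at least twice the gap's, 0.2 kcal/mol; how true the continuum model is lies outside these numbers.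

This pair's own move of the gap, 0.1 kcal/mol, lies within the 0.9 kcal/mol of eight in ten; and an order that cannot be called in the gas phase is called in the conductor-like model of toluene: the lower barrier is the trifluoromethyl member's.

How often such an estimate holds was counted on some computed cases of the class; for further cases it may hold less often.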